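In `C/[N:9]=[CH:7]/[C:3](C(F)(F)F)=[CH:1]\[O:8][SiH:4](C)C` a dimethylsilyl group, Si4 with its one hydrogen, sits on O8, and a methyl group sits on N9; the product side is `C[N:9](/[CH:7]=[C:3](/C(F)(F)F)[CH:1]=[O:8])[SiH:4](C)C`. The step drawn here, read from left to right, is a 1,5-shift of a silyl group from oxygen to nitrogen.

The reactant is an open chain that is a silyl enol ether at one end and an imine at the other: O8 is bound to C1, C1 is doubly bound to C3, C3 is singly bound to C7, and C7 is doubly bound to N9. C3, the middle carbon of that chain, bears a trifluoromethyl group, while C1 and C7 each bear one hydrogen. The product is also an open chain and neutral as drawn, an aldehyde with C1 as its carbonyl carbon and an enamine whose nitrogen N9 carries the methyl group, the silicon and C7. On the product side N9-Si4 is the new bond, and O8-Si4 is gone. Along the chain between these two atoms, C1-O8 rises to a double bond, C3-C1 drops to a single bond, C7-C3 rises to a double bond, and N9-C7 drops to a single bond.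

The energies are electronic, in the gas phase; both levels are run on one set of geometries, from B3LYP-D3(BJ)/def2-SVP; reaction energies are differences between the reactant and the product, each at its lowest located minimum. At B3LYP-D3(BJ)/def2-SVP this step's reaction energy is -1.1 kcal/mol; at B3LYP-D3(BJ)/def2-TZVP it is 0.0 kcal/mol, a shift of +1.1 kcal/mol. Over 38 counted steps of this class, the shift has its median at +1.5 kcal/mol; +1.1 kcal/mol to +2.2 kcal/mol holds eight of ten; this step, one of those counted, lies at the lower end of that span. Given a further step of the class, the class's rule gives that step's reaction energy at B3LYP-D3(BJ)/def2-TZVP as the one at B3LYP-D3(BJ)/def2-SVP plus 1.5 kcal/mol, give or take 0.7 kcal/mol (how far that span reaches from its median); the margin is on the shift between the two levels alone, not on how accurate either level is. Applied to this step, the rule turns -1.1 kcal/mol into 0.4 kcal/mol (plus 1.5 kcal/mol), where B3LYP-D3(BJ)/def2-TZVP gives 0.0 kcal/mol, 0.4 kcal/mol away, inside the margin; if the 1.5 kcal/mol is left out, the gap comes to 1.1 kcal/mol.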